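The first thought on seeing the structures would be that the smaller molecule should be a very reactive one. The change as drawn is `[CH:6]#[N+:4][NH-:7].COC(OC)/[CH:1]=[CH:3]/C>>COC(OC)[C@@H:1]1[CH:6]=[N:4][NH:7][C@H:3]1C`. The step drawn here, read from left to right, is a 1,3-dipolar cycloaddition of a nitrile imine to an alkene. Partner A is `[CH:6]#[N+:4][NH-:7]`, which bears N4, C6 and N7, and partner B is `C/[CH:3]=[CH:1]/C(OC)OC`, which bears C1 and C3.

Partner A is a chain of three heavy atoms with N4 in the middle, C6 at one end and N7 at the other. N4 bears the formal positive charge and N7 the formal negative charge. In partner B, C1 carries the acetal carbon with its two methoxy groups and C3 carries a methyl group. Two bonds form, C6-C1 and N7-C3, and they close a five-membered ring of C1, C3, N7, N4 and C6. The alkene bond C1-C3 drops to a single bond, and the triple bond C6-N4 drops to a double bond.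

C6 was thought to be the softer and more reactive end of partner A. The forecaster reasoned that both new bonds should form in a single transition state. The forecaster argued that the carbon-carbon bond should run ahead of the carbon-nitrogen bond. It expected C6-C1 to be the shorter of the two forming bonds, and that N7-C3 should lag. The forecaster judged that both distances should remain far from those of the finished ring bonds. Partner A should be bent only slightly from linearity at that point. The forecaster argued that trading two pi bonds for two sigma bonds should release much energy, and that this too should favour a saddle point close to the reactants. The forecaster concluded that the transition state should be early. The forecaster judged that the two substituents on partner B should add only a mild cost to the barrier of so reactive a partner.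

In the calculation, the path has a single stage. The optimised structure has C6-C1 at 2.28 Å at the transition state. The forecast of 2.22 Å for C6-C1 is 0.06 Å shorter than the calculated value and counts as a hit. The second new bond appears as N7-C3 at 2.45 Å. The forecast of 2.42 Å for N7-C3 is 0.03 Å shorter than the calculated value and counts as a hit. In the ring itself the same two links stand at C6-C1 at 1.51 Å at the product end of the path and N7-C3 at 1.48 Å.

Bond orders come next, and by bond order is meant the Wiberg bond order in the IAO basis, by charge the IAO charge, at B3LYP-D3(BJ)/def2-SVP. The bond order of C6-C1 at the transition state, 0.26, and that of N7-C3, 0.21, are about the same. The bonds of the original skeletons carry C6-N4 with a bond order of 2.13 at the transition state, C1-C3 with a bond order of 1.64 and N4-N7 with a bond order of 1.46. How far have the new bonds come along the path? The two forming bonds have made 24% of their change in bond order on average. The blind forecast that the transition state would be early holds: this is an early transition state.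

The saddle point also has a charge distribution to inspect, and the calculation assigns a net charge of 0.01 e on partner A at the transition state and a net charge of -0.01 e on partner B at the transition state. For the frontier orbitals of the two molecules, the gap from the HOMO of partner A to the LUMO of partner B at B3LYP-D3(BJ)/def2-SVP, 6.7 eV, is larger than the gap from the HOMO of partner B to the LUMO of partner A at B3LYP-D3(BJ)/def2-SVP, 6.2 eV.

Energies are the remaining question. Unless something else is named, barriers are counted from the separated molecules and given in electronic energy, in the gas phase, at ωB97M-V/def2-TZVP//B3LYP-D3(BJ)/def2-SVP. The overall change comes to a -70.4 kcal/mol reaction energy between the separate, relaxed molecules of the two sides, in electronic energy at ωB97M-V/def2-TZVP//B3LYP-D3(BJ)/def2-SVP in the gas phase. Reaching the saddle-point geometry has its price for each molecule: the electronic distortion energy of partner A at B3LYP-D3(BJ)/def2-SVP in the gas phase, 11.8 kcal/mol, is larger than that of partner B, 4.2 kcal/mol. Set against this price stands an electronic interaction energy of -13.2 kcal/mol between the two distorted partners at the transition state at B3LYP-D3(BJ)/def2-SVP in the gas phase. The 11.8 kcal/mol of electronic energy to distort partner A, the 4.2 kcal/mol of electronic energy to distort partner B and the electronic interaction energy of -13.2 kcal/mol between them add up to the barrier of 2.8 kcal/mol in electronic energy above the separated molecules at B3LYP-D3(BJ)/def2-SVP in the gas phase. The step faces a barrier that comes to 6.6 kcal/mol above the separated molecules, in electronic energy at ωB97M-V/def2-TZVP//B3LYP-D3(BJ)/def2-SVP in the gas phase. The blind forecast of 13.0 kcal/mol for the barrier in electronic energy above the separated molecules at ωB97M-V/def2-TZVP//B3LYP-D3(BJ)/def2-SVP in the gas phase lies 6.4 kcal/mol over the calculated value.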